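Which bonds have to be made and broken in `[CH3:3][OH:1].COC[C:7](C(C)C)=[O:6]>>[CH2:3]=[O:1].COC[C@@H:7](C(C)C)[OH:6]`, and what can its barrier tell me about a next step of the same kind?

As drawn, from left to right, this step is an uncatalysed transfer of two hydrogens from an alcohol to a carbonyl group.

Two bonds have to be made, H3-C7 and H1-O6, and two have to be broken, H3-C3 and O1-H1. Two further bonds change their order: C3-O1 rises to a double bond, and C7-O6 drops to a single bond.

Let us take it slowly and place these atoms in their molecules. The alcohol is methanol, `[CH3:3][OH:1]`. Its carbon C3 carries three hydrogens, one of which is the named H3, and its oxygen O1 carries H1. The two hydrogens that react therefore stand on neighbouring atoms.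

The carbonyl partner is a ketone, `COC[C:7](C(C)C)=[O:6]`. Its carbonyl carbon C7 is double-bonded to O6 and carries no hydrogen. Its two other neighbours are both carbons: on one side a methylene group bearing a methoxy group, on the other an isopropyl group. The two atoms that receive hydrogen, C7 and O6, are neighbours as well. The methoxy and isopropyl groups take part in none of the bond changes.

On the right stand formaldehyde, `[CH2:3]=[O:1]`, in which C3 has two hydrogens left, and a secondary alcohol, `COC[C@@H:7](C(C)C)[OH:6]`. What is new in the alcohol is the stereocentre at C7, drawn as a single configuration: C7 now bears the former H3, and O6 bears the former H1.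

The geometries come from B3LYP-D3(BJ)/def2-SVP; the barriers, electronic energies in the gas phase, count from the separated molecules.

This step's barrier is 21.5 kcal/mol at B3LYP-D3(BJ)/def2-SVP and 26.8 kcal/mol at B3LYP-D3(BJ)/def2-TZVP: it moves by +5.3 kcal/mol.

The class's own record, 92 steps computed alike: a median move of +5.5 kcal/mol, eight of ten from +4.6 kcal/mol to +6.2 kcal/mol: this step lies inside that span.

For a next step of this class computed alike: add the class's median to the barrier at B3LYP-D3(BJ)/def2-SVP and allow for 0.9 kcal/mol: in eight of ten or more of these steps the sum lay that near the barrier at B3LYP-D3(BJ)/def2-TZVP.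

This step's own sum, 27.0 kcal/mol, misses its barrier at B3LYP-D3(BJ)/def2-TZVP by 0.2 kcal/mol: within the allowance; with nothing added the two barriers lie 5.3 kcal/mol apart; this step is one of the 92 steps counted.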